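Exam question: trace the step `CC(C)[CH:6](C(C)C)[S:9][S@:5](C)=[O:1]>>CC(C)[C:6](C(C)C)=[S:9].C[S:5][OH:1]` along its path, and state where the transition state lies, how high the barrier is and how the bonds change relative to each other.

The answer starts at the reactant end, with the molecule `CC(C)[CH:6](C(C)C)[S:9][S@:5](C)=[O:1]`. Its carbon C6 carries H6, two isopropyl groups and S9. S9 has two neighbours, C6 and S5. S5 carries a methyl group as well as O1, and the link between S5 and O1 is drawn double. Read along the chain, the reacting atoms are H6, C6, S9, S5 and O1, five atoms in all.

The right-hand side holds two molecules, `CC(C)[C:6](=[S:9])C(C)C` and `C[S:5][OH:1]`. In the first, C6 and S9 are joined by a double bond, and both isopropyl groups remain on C6. In the second, S5 keeps its methyl group and O1, and the former H6 now sits on O1.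

As drawn, from left to right, this step is a syn elimination of a thiosulfinate over five centres, giving a thiocarbonyl compound and a sulfenic acid.

Comparing the two sides names the bonds that change. H6-O1 forms. H6-C6 breaks, and S9-S5 breaks. C6-S9 rises to a double bond, and S5-O1 drops to a single bond. One bond forms and two break in the same step.

For what follows, the level is B3LYP-D3(BJ)/def2-SVP in the gas phase and the energies are given in electronic energy, unless something else is named; a barrier is counted from the minimum at the reactant end of the path. Bond orders are Wiberg bond orders in the IAO basis. The path runs in one stage.

Where on the path does the transition state lie? The transition state comes at 46% of the stretch of the path in which the bonds change. How far have the three forming and breaking bonds come there? Early or late is judged here by the bond orders: on average the three forming and breaking bonds have come 52% of their way at the transition state (early under 40%, late over 60%), which makes it central; the place on the way, in per cent of the stretch, is a second measure.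

The atoms to watch at this place are H6 and S9, and for them once 46% of the stretch of the path in which the bonds change lies behind, the electronic energy at B3LYP-D3(BJ)/def2-SVP in the gas phase has come to 16.6 kcal/mol above the minimum at the reactant end of the path; H6-O1 measures 1.23 Å (bond order 0.45), H6-C6 measures 1.37 Å (0.42), S9-S5 measures 2.63 Å (0.38).

How high is the barrier? The calculation gives a barrier in electronic energy above the minimum at the reactant end of the path at B3LYP-D3(BJ)/def2-SVP in the gas phase that comes to 16.6 kcal/mol. Beside it stands a barrier in electronic energy above the minimum at the reactant end of the path at ωB97M-V/def2-TZVP//B3LYP-D3(BJ)/def2-SVP in the gas phase that comes to 28.3 kcal/mol.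

Do H6-C6 and H6-O1 change together, or one after the other? Along the path H6-C6 and H6-O1 change together. Which of these two bonds has come further at the transition state? H6-C6 and H6-O1 are about equally far along at the transition state. At what place on the stretch is each of the three bonds half changed? H6-O1 is half changed at 46% of the stretch of the path in which the bonds change; H6-C6 is half changed at 46% of that stretch; S9-S5 is half changed at 46% of that stretch.

Then, for H6-C6 and S9-S5, once 75% of the stretch of the path in which the bonds change lies behind, the electronic energy at B3LYP-D3(BJ)/def2-SVP in the gas phase has come to 8.6 kcal/mol above the minimum at the reactant end of the path; H6-O1 measures 1.00 Å (bond order 0.77), H6-C6 measures 1.86 Å (0.09), S9-S5 measures 2.83 Å (0.15).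

From the point at 75% of that stretch the energy has 5.6 kcal/mol yet to fall to the minimum at the product end of the path. The calculation finds a 3.0 kcal/mol reaction energy in electronic energy between the minima at the two ends of the path at B3LYP-D3(BJ)/def2-SVP in the gas phase. A basis as small as def2-SVP describes oxidised sulfur poorly. B3LYP-D3(BJ)/def2-SVP puts this step's reaction energy too low: on the same geometries ωB97M-V/def2-TZVP gives +10.5 kcal/mol.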